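`Fc1cccc([C:8]2=[C:7](C(F)(F)F)[C@@H:5]3CC[C@H:2]2[C:9]3=[O:6])c1`

Student: How high is the barrier of this step, and how much does that number depend on the level of theory?

Tutor: Begin with the drawing. C9 is the carbonyl carbon, with O6 on it, and it is joined to both C2 and C5. C2 is bonded to C8, which carries the fluorine-bearing benzene ring. C5 is bonded to C7, which carries the trifluoromethyl group. C7 and C8 share the ring double bond, and two methylene groups link C2 to C5 on the other side.

The reaction as drawn is `Fc1cccc([C:8]2=[C:7](C(F)(F)F)[C@@H:5]3CC[C@H:2]2[C:9]3=[O:6])c1>>[O+:6]#[C-:9].Fc1cccc([C:8]2=[CH:2]CC[CH:5]=[C:7]2C(F)(F)F)c1`.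

As drawn, from left to right, this step is a cheletropic loss of carbon monoxide from a cyclic ketone to a diene.

So C2-C9 and C5-C9 break, and C9 leaves with O6 as carbon monoxide. C2-C8 rises to a double bond, C7-C5 rises to a double bond, C9-O6 rises to a triple bond, and C8-C7 drops to a single bond. What stays behind is a six-membered ring that keeps both groups.

The saddle point and the minima on both sides were optimised at B3LYP-D3(BJ)/def2-SVP, and every other level is a single point on those geometries. How high is the barrier on this footing? What do the other levels give for the same saddle point? And how far apart do the two sides of the reaction lie?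

For the energies, what follows is electronic energy at B3LYP-D3(BJ)/def2-SVP in the gas phase wherever nothing else is named, with each barrier counted from the reactant at its lowest located minimum. The calculation starts from a barrier in electronic energy above the reactant at its lowest located minimum at B3LYP-D3(BJ)/def2-SVP in the gas phase that comes to 35.4 kcal/mol. The first single point brings a barrier in electronic energy above the reactant at its lowest located minimum at B3LYP/def2-SVP//B3LYP-D3(BJ)/def2-SVP in the gas phase that comes to 36.4 kcal/mol. The second, on the same basis set, brings a barrier in electronic energy above the reactant at its lowest located minimum at ωB97X-D/def2-SVP//B3LYP-D3(BJ)/def2-SVP in the gas phase that comes to 42.8 kcal/mol. Turning to the other basis set, we meet a barrier in electronic energy above the reactant at its lowest located minimum at M06-2X/def2-TZVP//B3LYP-D3(BJ)/def2-SVP in the gas phase that comes to 35.3 kcal/mol. Next in line stands a barrier in electronic energy above the reactant at its lowest located minimum at PBE0-D3(BJ)/def2-TZVP//B3LYP-D3(BJ)/def2-SVP in the gas phase that comes to 39.6 kcal/mol. The remaining single point delivers a barrier in electronic energy above the reactant at its lowest located minimum at ωB97M-V/def2-TZVP//B3LYP-D3(BJ)/def2-SVP in the gas phase that comes to 37.8 kcal/mol.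

Now the two ends of the step, reactant against separated products. Here the calculation starts from a reaction energy of 12.6 kcal/mol in electronic energy between the separate, relaxed molecules of the two sides at B3LYP-D3(BJ)/def2-SVP in the gas phase. Then come a reaction energy of 8.4 kcal/mol in electronic energy between the separate, relaxed molecules of the two sides at B3LYP/def2-SVP//B3LYP-D3(BJ)/def2-SVP in the gas phase and a reaction energy of 16.2 kcal/mol in electronic energy between the separate, relaxed molecules of the two sides at ωB97X-D/def2-SVP//B3LYP-D3(BJ)/def2-SVP in the gas phase. On the other basis set we meet a reaction energy of 5.9 kcal/mol in electronic energy between the separate, relaxed molecules of the two sides at M06-2X/def2-TZVP//B3LYP-D3(BJ)/def2-SVP in the gas phase and a reaction energy of 18.2 kcal/mol in electronic energy between the separate, relaxed molecules of the two sides at PBE0-D3(BJ)/def2-TZVP//B3LYP-D3(BJ)/def2-SVP in the gas phase. The remaining entry is a reaction energy of 8.1 kcal/mol in electronic energy between the separate, relaxed molecules of the two sides at ωB97M-V/def2-TZVP//B3LYP-D3(BJ)/def2-SVP in the gas phase.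

How large is each shift of the barrier, then? Take the same order again, beginning on the shared basis set, where set against B3LYP-D3(BJ)/def2-SVP, ωB97X-D/def2-SVP//B3LYP-D3(BJ)/def2-SVP raises the barrier, counted from the reactant at its lowest located minimum, by 7.4 kcal/mol, both in electronic energy in the gas phase. On the other basis set, three shifts remain to be stated. Set against B3LYP-D3(BJ)/def2-SVP, M06-2X/def2-TZVP//B3LYP-D3(BJ)/def2-SVP moves the barrier, counted from the reactant at its lowest located minimum, by 0.0 kcal/mol, which counts as about the same, both in electronic energy in the gas phase. Next, set against B3LYP-D3(BJ)/def2-SVP, PBE0-D3(BJ)/def2-TZVP//B3LYP-D3(BJ)/def2-SVP raises the barrier, counted from the reactant at its lowest located minimum, by 4.2 kcal/mol, both in electronic energy in the gas phase. Finally, set against B3LYP-D3(BJ)/def2-SVP, ωB97M-V/def2-TZVP//B3LYP-D3(BJ)/def2-SVP raises the barrier, counted from the reactant at its lowest located minimum, by 2.5 kcal/mol, both in electronic energy in the gas phase.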